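`C[B:4](C)[CH2:1][C:3](c1cccc(Cl)c1)=[O:7]`

Notes to self, boryl step. Read the left side first. B4 carries two methyl groups and sits on the methylene carbon C1. C1 is joined to the carbonyl carbon C3, and C3 bears O7 as its carbonyl oxygen along with a chlorophenyl ring, with the chlorine meta to C3. So boron and the carbonyl oxygen are both attached to the same two-carbon unit, at opposite ends of it.

The step as drawn: `C[B:4](C)[CH2:1][C:3](c1cccc(Cl)c1)=[O:7]>>C[B:4](C)[O:7][C:3](c1cccc(Cl)c1)=[CH2:1]`.

The step drawn here, read from left to right, is a 1,3-shift of boron from carbon to oxygen in an alpha-boryl ketone.

Reading the two sides against each other: B4-O7 forms and B4-C1 breaks. In the drawing, C3-O7 drops to a single bond and C1-C3 rises to a double bond. The ring and the two methyl groups on boron are drawn alike on both sides.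

What would one expect from these structures alone? A boron-oxygen bond should be stronger than a boron-carbon bond, so the step should be clearly exothermic. The forecaster pictured B4 as strongly electron-poor and eager for a lone pair of O7. It reasoned that the B4-O7 contact would develop while B4-C1 was still largely intact, so B4-O7 should change before B4-C1. It expected a single saddle point with no intermediate, so the path should run in one stage. The forecaster concluded that so exothermic a step should have an early transition state. The forecaster judged the barrier from that same driving force and from a cyclic arrangement through B4, C1, C3 and O7 that it pictured as preorganised.

Now the calculation. Unless something else is named, an energy here is an electronic energy at B3LYP-D3(BJ)/def2-SVP in the gas phase, and a barrier is counted from the minimum at the reactant end of the path. Also, by bond order is meant the Wiberg bond order in the IAO basis.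

Keep two bonds in view along the path: B4-O7 and B4-C1. 1% into the stretch of the path in which the bonds change, the electronic energy at B3LYP-D3(BJ)/def2-SVP in the gas phase stands at 2.6 kcal/mol above the minimum at the reactant end of the path; B4-O7 is 2.29 Å long (bond order 0.14), B4-C1 is 1.62 Å long (0.92).

Where does the transition state lie? The transition state comes at 44% of the stretch of the path in which the bonds change. The blind forecast that the transition state would be early does not hold: judged by how far the bond changes have come at the transition state, 51% on average (under 40% early, over 60% late), the transition state is central; the per cent of the stretch says where it lies on the way, which is another measure.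

How do B4-O7 and B4-C1 stand at the transition state? B4-O7 is further along than B4-C1 at the transition state. B4-O7 is half changed at 38% of the stretch of the path in which the bonds change, and B4-C1 is half changed at 46% of that stretch. As for the sequence, the blind forecast that B4-O7 would change before B4-C1 along the path has the numbers leaning in its favour: they put B4-O7 ahead, though not by enough on every measure for a firm call.

On the shape of the path, the forecast that the path would run in one stage holds: the path runs in one stage.

How high is the barrier? The calculation gives a barrier in electronic energy above the minimum at the reactant end of the path at ωB97M-V/def2-TZVP//B3LYP-D3(BJ)/def2-SVP in the gas phase that comes to 7.1 kcal/mol. Beside it stands a barrier in electronic energy above the minimum at the reactant end of the path at B3LYP-D3(BJ)/def2-SVP in the gas phase that comes to 8.2 kcal/mol. The blind forecast of 12.0 kcal/mol for the barrier in electronic energy above the minimum at the reactant end of the path at B3LYP-D3(BJ)/def2-SVP in the gas phase was 3.8 kcal/mol too high.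

Then back to B4-O7 and B4-C1 once more. 75% into the stretch of the path in which the bonds change, the electronic energy at B3LYP-D3(BJ)/def2-SVP in the gas phase stands at 6.7 kcal/mol below the minimum at the reactant end of the path; B4-O7 is 1.41 Å long (bond order 1.01), B4-C1 is 2.65 Å long (0.04).

At 75% of that stretch the path is not yet at its end: the energy there lies 11.7 kcal/mol above the minimum at the product end of the path. The whole step comes to a reaction energy in electronic energy between the minima at the two ends of the path at B3LYP-D3(BJ)/def2-SVP in the gas phase that comes to -18.4 kcal/mol.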